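`COC(=O)[CH-:8][S@@+:4](C)[CH2:1][C:2](c1ncco1)=[CH2:7]`

A: C8 carries the ester group and a formal negative charge. Its neighbour S4 carries a formal positive charge and a methyl group. S4 is also bonded to the methylene carbon C1, and the next carbon, C2, bears the oxazolyl ring and a double bond to the terminal carbon C7.

B: Write the step out with those labels.

A: `COC(=O)[CH-:8][S@@+:4](C)[CH2:1][C:2](c1ncco1)=[CH2:7]>>COC(=O)[C@H:8]([CH2:7][C:2](c1ncco1)=[CH2:1])[S:4]C`

B: Which bonds change?

A: C7-C8 forms and C1-S4 breaks, while C2-C1 rises to a double bond and C7-C2 drops to a single bond.

As drawn, from left to right, this step is a [2,3]-sigmatropic rearrangement of an allylic sulfonium or ammonium ylide.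

B: What would one expect from the structures alone?

A: The forecaster reasoned that the ester on C8 would delocalize the negative charge and make the ylide a comfortable minimum. It reasoned that some of that stabilization would be given up as C8 bonds to C7, which should raise the barrier. The forecaster argued that a charge-separated ylide with a weak carbon-sulfur bond would become a neutral sulfide with a strong new carbon-carbon bond. One would expect that change to run downhill, and the ester should trim the gain.

B: How high is the barrier, then?

A: For everything that comes next, unless the sentence names something else, read every energy as electronic energy at ωB97M-V/def2-TZVP on geometries from B3LYP-D3(BJ)/def2-SVP in the gas phase and every barrier as measured from the reactant at its lowest located minimum. The calculation gives an 11.4 kcal/mol barrier in electronic energy above the reactant at its lowest located minimum at ωB97M-V/def2-TZVP//B3LYP-D3(BJ)/def2-SVP in the gas phase.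

The blind forecast of 14.0 kcal/mol for the barrier in electronic energy above the reactant at its lowest located minimum at ωB97M-V/def2-TZVP//B3LYP-D3(BJ)/def2-SVP in the gas phase turned out 2.6 kcal/mol too high.

B: From where else can the count start?

A: From the path's own end: the step has an 11.4 kcal/mol barrier in electronic energy above the minimum at the reactant end of the path at ωB97M-V/def2-TZVP//B3LYP-D3(BJ)/def2-SVP in the gas phase.

B: And with other levels on the same geometries?

A: With the saddle point and the minima on both sides kept as optimised at B3LYP-D3(BJ)/def2-SVP, the barrier in electronic energy above the reactant at its lowest located minimum in the gas phase comes to 4.2 kcal/mol at B3LYP-D3(BJ)/def2-SVP, 6.8 kcal/mol at B3LYP-D3(BJ)/def2-TZVP, 10.2 kcal/mol at M06-2X/def2-TZVP, 9.3 kcal/mol at ωB97X-D/6-311+G(d,p) and 11.4 kcal/mol at ωB97M-V/def2-TZVP.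

B: How far does each one move from the level of the geometries?

A: Going through them, in electronic energy in the gas phase, the change from B3LYP-D3(BJ)/def2-SVP to B3LYP-D3(BJ)/def2-TZVP//B3LYP-D3(BJ)/def2-SVP raises the barrier, counted from the reactant at its lowest located minimum, by 2.6 kcal/mol. For the second, in electronic energy in the gas phase, the change from B3LYP-D3(BJ)/def2-SVP to M06-2X/def2-TZVP//B3LYP-D3(BJ)/def2-SVP raises the barrier, counted from the reactant at its lowest located minimum, by 6.0 kcal/mol. And for the third, in electronic energy in the gas phase, the change from B3LYP-D3(BJ)/def2-SVP to ωB97X-D/6-311+G(d,p)//B3LYP-D3(BJ)/def2-SVP raises the barrier, counted from the reactant at its lowest located minimum, by 5.1 kcal/mol.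

B: Where does the step lead?

A: The step has a reaction energy of -33.2 kcal/mol in electronic energy between the minima at the two ends of the path at B3LYP-D3(BJ)/def2-SVP in the gas phase. The calculation adds a reaction energy of -31.3 kcal/mol in electronic energy between the minima at the two ends of the path at ωB97M-V/def2-TZVP//B3LYP-D3(BJ)/def2-SVP in the gas phase.

B: And between the lowest minima?

A: The same functional gives a reaction energy of -36.4 kcal/mol in electronic energy between the reactant and the product, each at its lowest located minimum at ωB97M-V/def2-TZVP//B3LYP-D3(BJ)/def2-SVP in the gas phase.

The blind forecast of -35.0 kcal/mol for the reaction energy in electronic energy between the reactant and the product, each at its lowest located minimum at ωB97M-V/def2-TZVP//B3LYP-D3(BJ)/def2-SVP in the gas phase turned out 1.4 kcal/mol too high, which counts as a hit.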